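Which bonds have to be made and broken in `C[Si:9](C)(C)[CH2:2][C:8](c1cc(F)cc(F)c1)=[O:1]>>C[Si:9](C)(C)[O:1][C:8](c1cc(F)cc(F)c1)=[CH2:2]`? A new bond forms between Si9 and O1, and the bond between Si9 and C2 breaks.

The step drawn here, read from left to right, is a 1,3-shift of a silyl group from carbon to oxygen.

What is the molecule on the left? It is a ketone with a silicon atom on the carbon next to its carbonyl group. The carbonyl carbon C8 has a double bond to O1 and a single bond to the methylene carbon C2. Its third neighbour is a benzene ring, and this ring bears two fluorine atoms, each meta to C8.

What surrounds the silicon? Si9 carries three methyl groups, and C2 is its fourth neighbour, all four of them carbons. C2 has four neighbours of its own: Si9, C8 and two hydrogens. O1 has one neighbour on this side, C8.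

What is the molecule on the right? It is a silyl enol ether, an isomer of the ketone, and neither side carries a formal charge. O1 now has two neighbours, C8 and Si9, and Si9 has three carbons and one oxygen around it.

What becomes of the bonds between the carbons and the oxygen? C2-C8 rises to a double bond, and C8-O1 drops to a single bond. C2 ends up as a methylene end with three neighbours, C8 and its two hydrogens.

Each reaction energy is taken between the reactant and the product, each at its lowest located minimum; the geometries come from B3LYP-D3(BJ)/def2-SVP and stay the same at both levels; all energies are electronic energies in the gas phase.

This step's reaction energy reads -7.8 kcal/mol at B3LYP/def2-SVP and -7.2 kcal/mol at B3LYP-D3(BJ)/def2-SVP; that is a shift of +0.6 kcal/mol.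

For this class (203 counted steps), shifts run from +0.2 kcal/mol to +2.8 kcal/mol in eight cases of ten, with a median of +1.4 kcal/mol; this step, one of those counted, lies inside that span.

On a further step of the class, add 1.4 kcal/mol to its reaction energy at B3LYP/def2-SVP to estimate the one at B3LYP-D3(BJ)/def2-SVP; the margin is 1.4 kcal/mol, that span's farthest reach from its median; what the margin covers is the shift's spread among the counted steps, not the error of either level.

Worked on this step, -7.8 kcal/mol plus 1.4 kcal/mol makes -6.4 kcal/mol, against -7.2 kcal/mol at B3LYP-D3(BJ)/def2-SVP; the difference, 0.8 kcal/mol, is inside the margin.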